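The forecaster could see the drawn structures, the level, the medium and the list of bonds that change, and it could see no number of the calculation. The drawing is `COC(=O)[N-:3][N+:1](C)=[CH2:2].C[C:6](CO)=[CH2:5]>>COC(=O)[N:3]1[N:1](C)[CH2:2][C@:6](C)(CO)[CH2:5]1`. As drawn, from left to right, this step is a 1,3-dipolar cycloaddition of an azomethine imine to an alkene. Partner A is `[CH2:2]=[N+:1](C)[N-:3]C(=O)OC`, which bears N1, C2 and N3, and partner B is `[CH2:5]=[C:6](C)CO`, which bears C5 and C6. As drawn, N3 carries the methoxycarbonyl group and a negative charge, N1 carries a methyl group and a positive charge, and C2 is a methylene end joined to N1 by a double bond. In partner B, C6 carries a methyl group and a hydroxymethyl group, and C5 is a methylene end joined to C6 by a double bond. C2-C6 forms and N3-C5 forms, while C2-N1 drops to a single bond and C6-C5 drops to a single bond. The drawn product, `COC(=O)N1C[C@@](C)(CO)CN1C`, holds a five-membered ring.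

The forecaster reasoned that the methyl and hydroxymethyl groups on C6 would keep C2-C6 long at the transition state. The forecaster expected N3-C5, at the unsubstituted methylene end, to be the shorter of the two. It reasoned that a nitrogen-carbon bond should be shorter than a carbon-carbon bond at a given degree of formation. The forecaster pictured partner B as an unactivated alkene. It reasoned that a contact between the hydroxyl group and the carbonyl group would settle the complex as well as organise it. It inferred that this should add to the climb in free energy from that complex. It concluded that the uneven growth of the two bonds should make for a central transition state.

The calculation locates a saddle point with a single imaginary frequency of 358i cm-1, and the path has a single stage. This transition state has the exo shape. For the new carbon-carbon bond, the optimised structure has a C2-C6 distance of 2.26 Å at the transition state, against a C2-C6 distance of 1.57 Å at the product end of the path. The blind forecast of 2.40 Å for C2-C6 at the transition state came out 0.14 Å too long, which counts as a hit. For the new bond to nitrogen, the same structure has an N3-C5 distance of 2.19 Å, against an N3-C5 distance of 1.46 Å at the product end of the path. The blind forecast of 2.10 Å for N3-C5 at the transition state came out 0.09 Å too short, which counts as a hit. How is the motion at the saddle point shared between the two contacts? C2-C6 makes up 72% of the stretching of the two forming bonds in the imaginary mode, and N3-C5 makes up 28% of the stretching of the two forming bonds in the imaginary mode.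

Bond orders come next: the charges are IAO charges and the bond orders are of Wiberg's kind, in the IAO basis, at B3LYP-D3(BJ)/def2-SVP. Of the forming bonds, the computed structure has C2-C6 with a bond order of 0.33 at the transition state and N3-C5 with a bond order of 0.32. The bonds drawn double in the partners show C2-N1 with a bond order of 1.40 and C6-C5 with a bond order of 1.52. C2-C6 has covered 35% of the way to its product bond order, and N3-C5 has covered 32% of the way to its product bond order. The two forming bonds have made 33% of their change in bond order on average. The blind forecast that the transition state would be central does not hold: this is an early transition state.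

Turning to the frontier orbitals, partner A has the HOMO of partner A at -6.0 eV at B3LYP-D3(BJ)/def2-SVP and the LUMO of partner A at -1.6 eV at B3LYP-D3(BJ)/def2-SVP. Partner B has the HOMO of partner B at -6.9 eV at B3LYP-D3(BJ)/def2-SVP and the LUMO of partner B at 0.3 eV at B3LYP-D3(BJ)/def2-SVP. The gap from the HOMO of partner A to the LUMO of partner B at B3LYP-D3(BJ)/def2-SVP, 6.4 eV, is larger than the gap from the HOMO of partner B to the LUMO of partner A at B3LYP-D3(BJ)/def2-SVP, 5.3 eV. At the saddle point, the partners carry a net charge of 0.00 e on partner A at the transition state and a net charge of 0.00 e on partner B at the transition state. The nitrogen end of the new bond has -0.39 e on N3 at the reactant end of the path and -0.29 e on N3 at the transition state. The methylene end facing it has -0.33 e on C5 at the reactant end of the path and -0.24 e on C5 at the transition state.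

Energies enter with the price of reaching this structure. The level is ωB97M-V/def2-TZVP//B3LYP-D3(BJ)/def2-SVP in the gas phase, the energies are given in free energy (low modes after Grimme, 1 atm) and a barrier is counted from the complex of the two partners, unless something else is named. Each partner pays for its new shape: the electronic distortion energy of partner B at B3LYP-D3(BJ)/def2-SVP in the gas phase, 10.1 kcal/mol, is smaller than that of partner A, 11.2 kcal/mol. Set against these costs stands an electronic interaction energy of -19.0 kcal/mol between the two distorted partners at the transition state at B3LYP-D3(BJ)/def2-SVP in the gas phase. Across the step as a whole, the calculation has a reaction energy of -35.1 kcal/mol in free energy (low modes after Grimme, 1 atm) between the minima at the two ends of the path at ωB97M-V/def2-TZVP//B3LYP-D3(BJ)/def2-SVP in the gas phase. For the climb itself, keeping the structures of the saddle point and of the minima on both sides as B3LYP-D3(BJ)/def2-SVP gave them, the barrier in free energy (low modes after Grimme, 1 atm) above the complex of the two partners in the gas phase is 16.5 kcal/mol at B3LYP-D3(BJ)/def2-SVP, 20.7 kcal/mol at B3LYP/6-31G(d), 16.5 kcal/mol at B3LYP-D3(BJ)/6-31G(d), 18.1 kcal/mol at ωB97X-D/def2-SVP and 19.9 kcal/mol at ωB97M-V/def2-TZVP. The blind forecast of 24.0 kcal/mol for the barrier in free energy (low modes after Grimme, 1 atm) above the complex of the two partners at ωB97M-V/def2-TZVP//B3LYP-D3(BJ)/def2-SVP in the gas phase came out 4.1 kcal/mol too high.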